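`C[N:3]=[N+:5]=[N-:1].C/[CH:8]=[CH:9]/[N+](=O)[O-]`

How does the barrier of this ring closure change when the group on N3 is methyl, ethyl, methoxymethyl or vinyl?

Let us begin with one member and read it slowly; the methyl member is a good place to start. It is drawn as `C[N:3]=[N+:5]=[N-:1].C/[CH:8]=[CH:9]/[N+](=O)[O-]>>C[N:3]1[N:5]=[N:1][C@@H:9]([N+](=O)[O-])[C@@H:8]1C`. Two bonds have to form, N3-C8 and N1-C9, and nothing has to break outright. In that drawing, N3-N5 drops to a single bond, and C8-C9 drops to a single bond. Follow the three nitrogens along their chain: N3 carries the group, N5 stands in the middle, and N1 is the free end.

Now look at the other molecule, `C/[CH:8]=[CH:9]/[N+](=O)[O-]`. C8 carries a methyl group and C9 carries the nitro group, and each of these two carbons keeps its one hydrogen. So N3 ends up on the carbon with the methyl group, and N1 ends up on the carbon with the nitro group. Walk round the product, `C[C@H:8]1[C@H:9]([N+](=O)[O-])[N:1]=[N:5][N:3]1C`: N3, N5, N1, C9 and C8 make a ring of five atoms, closed by the link from C8 back to N3. Every member's product is drawn with that same ring, and the molecule with the nitro group is the same in all four.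

What differs, then? The group on N3, and nothing else. Here are the other three starting molecules: `CC[N:3]=[N+:5]=[N-:1]` for the ethyl member, `COC[N:3]=[N+:5]=[N-:1]` for the methoxymethyl member and `C=C[N:3]=[N+:5]=[N-:1]` for the vinyl member. The varied group sits directly on one of the two nitrogens that take up a new bond. Count along the chain from the carbon of that group: it is one bond from N3, two bonds from N5 and three bonds from N1.

As drawn, the four fall into two sets. In the methyl, ethyl and methoxymethyl members, the atom on N3 is a carbon with single bonds alone. In the vinyl member, the atom on N3 is a carbon of a carbon-carbon double bond. Inside the set of three there is one further division: the methyl and ethyl groups hold carbon and hydrogen alone, and the methoxymethyl group has an oxygen on the carbon that is bonded to N3.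

So the open questions are plain ones. How high is the climb for each group? Does the group on N3 alter the energy of the whole reaction as well? What happens at N3 itself, and how long are the two new bonds at the saddle point?

One convention for all the energies that come next: the setting, unless another is named: electronic energy, ωB97M-V/def2-TZVP//B3LYP-D3(BJ)/def2-SVP, the gas phase, with a barrier measured from the separated molecules. Take the two groups of carbon and hydrogen as a pair: the barrier in electronic energy above the separated molecules at ωB97M-V/def2-TZVP//B3LYP-D3(BJ)/def2-SVP in the gas phase for the methyl member, 15.2 kcal/mol, and that for the ethyl member, 14.6 kcal/mol, are about the same. For the two remaining groups, the barrier in electronic energy above the separated molecules at ωB97M-V/def2-TZVP//B3LYP-D3(BJ)/def2-SVP in the gas phase for the vinyl member, 18.0 kcal/mol, is higher than that for the methoxymethyl member, 15.9 kcal/mol. Across the four members there is a range of 3.4 kcal/mol between the lowest and the highest value of the barrier in electronic energy above the separated molecules at ωB97M-V/def2-TZVP//B3LYP-D3(BJ)/def2-SVP in the gas phase in the series.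

Hold those barriers in mind while we look for another quantity that changes from member to member. Start with the reaction energy, the whole way from the separate molecules to the closed ring. In rising order of the reaction energy in electronic energy between the separate, relaxed molecules of the two sides at ωB97M-V/def2-TZVP//B3LYP-D3(BJ)/def2-SVP in the gas phase: the methoxymethyl member, -30.9 kcal/mol; the vinyl member, -29.7 kcal/mol, and the ethyl member, -29.3 kcal/mol, and the methyl member, -29.2 kcal/mol, about the same.

Next comes N3, the atom that carries the varied group and also takes up a new bond. A word on terms will help here: by bond order is meant the Wiberg bond order in the IAO basis, by charge the IAO charge, at B3LYP-D3(BJ)/def2-SVP. We can set the four members side by side at the saddle point, looking at this one atom. The calculation places -0.17 e on N3 at the transition state of the methyl member and -0.18 e on N3 at the transition state of the ethyl member. For the other two it places -0.21 e on N3 at the transition state of the methoxymethyl member and -0.15 e on N3 at the transition state of the vinyl member.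

Does the charge on N3 go along with the barrier?

Among the four members, in two of the three pairs that differ in both, the lower barrier in electronic energy above the separated molecules at ωB97M-V/def2-TZVP//B3LYP-D3(BJ)/def2-SVP in the gas phase goes with the more negative charge on N3 at the transition state, in the other one with the less negative: the two do not go one way together; in one further pair the barrier differs though that charge does not.

Now the distances of the two new bonds at the saddle point. Each distance is the gap between two atoms that are joined in the finished ring, and each member has one such pair. The optimised structures have N3-C8 at 2.01 Å and N1-C9 at 2.25 Å at the transition state of the methyl member, and N3-C8 at 2.01 Å and N1-C9 at 2.25 Å at the transition state of the ethyl member. The other two members have N3-C8 at 2.03 Å and N1-C9 at 2.23 Å at the transition state of the methoxymethyl member, and N3-C8 at 2.06 Å and N1-C9 at 2.21 Å at the transition state of the vinyl member. As for where the saddle point stands on the path, the transition state is early in all four members.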